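Which bonds have to be made and broken here, and between which labelled atoms? Read them off the reaction as drawn: `C[C:7](=O)[NH2:1].C[CH:5](C)[C:2](=O)O>>C[C:7](=O)[CH:5](C)C.O=[C:2](O)[NH2:1]`. The steps of its class are taken from two public data sets and computed anew: those in which the same pattern of bonds between the same elements forms, breaks and changes in order.

Here is the list for this step. C5-C7 forms, and C2-N1 forms. C5-C2 breaks, and C7-N1 breaks. You can count the elements at once: two of these bonds join carbon to carbon, and two join carbon to nitrogen.

What sits at the reacting atoms? One molecule is acetamide, `C[C:7](=O)[NH2:1]`. Its carbonyl carbon C7 bears a methyl group, a double-bonded oxygen and the nitrogen N1, and N1 carries two hydrogens. The other molecule is isobutyric acid, `C[CH:5](C)[C:2](=O)O`. Its carboxyl carbon C2 bears a double-bonded oxygen and a hydroxyl group, and it is bonded to C5. And C5? It bears two methyl groups and one hydrogen. All of these species are neutral as drawn.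

Now look at what is new on the product side. Methyl isopropyl ketone, `C[C:7](=O)[CH:5](C)C`, holds the new bond C5-C7: C7 now bears the methyl group, the oxygen and C5. Carbamic acid, `[NH2:1][C:2](=O)O`, holds the new bond C2-N1: C2 now bears its two oxygens and N1. The oxygens stay on the carbons that held them, and every hydrogen stays on its atom.

How are the reacting atoms arranged at the saddle point? There C5, C7, N1 and C2 form a ring of four atoms, and you will find all the changing bonds along the edges of that ring.

Barriers from the separated molecules, in electronic energy, in the gas phase, on geometries optimised at B3LYP-D3(BJ)/def2-SVP. This step's barrier is 85.4 kcal/mol at M06-2X/def2-TZVP and 86.7 kcal/mol at ωB97M-V/def2-TZVP: it moves by +1.3 kcal/mol. That move has a median of +1.3 kcal/mol in its class (34 steps computed alike) and runs from +0.6 kcal/mol to +1.8 kcal/mol in eight of ten: this step lies inside that span. The barrier at M06-2X/def2-TZVP with the class's median added came within 0.7 kcal/mol of the barrier at ωB97M-V/def2-TZVP in eight of ten or more of these steps: allow for as much on a next step of the class. For this step too the sum came within the allowance: 86.7 kcal/mol, 0.0 kcal/mol from its barrier at ωB97M-V/def2-TZVP; with nothing added the two barriers lie 1.3 kcal/mol apart; this step is itself among the 34 steps counted.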